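You have two molecules on the left of this reaction, and the groups at their reacting atoms can be read straight off the drawing: `COCC[C:5][O:7]C.C[SiH3:6]>>COCC[C@@H:5]([O:7]C)[SiH2:6]C`. The step drawn here, read from left to right, is an insertion of a singlet carbene into the Si-H bond of a hydrosilane. What sits on the reacting carbon? In `C[O:7][C:5]CCOC`, C5 bears a methoxy group, attached through O7, and a two-carbon chain that ends in a second methoxy group, and these two bonds are all that C5 has. And on the silicon? In `C[SiH3:6]`, Si6 bears one methyl group and three hydrogens, and H6 is one of those three. Which bonds are new on the right, and which are gone? C5-Si6 and C5-H6 are new, and Si6-H6 breaks. That gives you a single molecule, `COCC[C@@H:5]([O:7]C)[SiH2:6]C`, in which C5 carries four different groups, and the drawing assigns that carbon a definite configuration. The class is one in which two molecules become one; a reaction energy here is the product side's energy less the reactant side's, taken between the separate, relaxed molecules of the two sides; everything here is at B3LYP-D3(BJ)/def2-SVP in the gas phase, the geometries and harmonic frequencies too; 298.15 K, every species an ideal gas at 1 atm. This step's reaction energy is -69.2 kcal/mol in electronic energy and -52.7 kcal/mol in free energy: a correction of +16.5 kcal/mol. +12.3 kcal/mol is the entropy term by itself: two freely moving molecules have become one, which trades translation and rotation for vibration; beside the entropy term stands +4.2 kcal/mol of zero-point energy and thermal enthalpy. Whatever the class, over 22,021 computed steps in which two molecules become one, the largest with 28 non-hydrogen atoms, the corrections centre on a median of +18.1 kcal/mol, with four in five between +16.1 kcal/mol and +19.7 kcal/mol; for a similar step of a class not counted here: add 18.1 kcal/mol to its electronic reaction energy; margin 2.0 kcal/mol. That margin comes from the classes counted, most of them cycloadditions, and does not hold for every class: many steps that join two molecules add only about 15 kcal/mol. Narrowed to this class (39 counted steps) the median correction is +16.8 kcal/mol and four in five fall between +15.1 kcal/mol and +18.3 kcal/mol; this step lies inside that range. To estimate the reaction energy in free energy of a further step of this class, add 16.8 kcal/mol to its electronic reaction energy and allow 1.7 kcal/mol (how far that range reaches from its median); both margins are on the correction between the two kinds of energy, neither on the level's own error. For this step the count of molecules alone leads to -51.1 kcal/mol, the calculation to -52.7 kcal/mol: a gap of 1.6 kcal/mol, inside the count's margin of 2.0 kcal/mol. The class's rule on this step: -69.2 kcal/mol plus 16.8 kcal/mol gives -52.4 kcal/mol, 0.3 kcal/mol from the computed -52.7 kcal/mol, inside the class's margin of 1.7 kcal/mol; here the class's rule comes nearer.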